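`CS[C@H]1[C@H](C)[C@@:7]2(C)[N:8]=[CH:3][C@@H:2]1[N:5]=[N:4]2>>CS[C@H]1[C@H](C)[C:7](C)=[N:8][CH:3]=[CH:2]1.[N:5]#[N:4]`

`C[C@@H]1[C@@H](C)[C@H:2]2[CH:3]=[N:8][C@:7]1(C)[N:4]=[N:5]2>>C[C@@H]1[C@@H](C)[CH:2]=[CH:3][N:8]=[C:7]1C.[N:5]#[N:4]`

As drawn, from left to right, either reaction is a retro-Diels-Alder loss of dinitrogen from the bridged adduct of an azine and an alkene or allene.

The single change between the two structures is one group: the methylthio member carries a methylthio group on a ring carbon where the methyl member carries a methyl group. Each reactant is a bridged bicycle with C2 and C7 as bridgeheads. Three bridges link them: C3 and N8 joined by a double bond, N4 and N5 joined by a double bond, and a pair of unlabelled saturated carbons. C2 bears a hydrogen and C7 a methyl group. The changed group sits on the unlabelled carbon bonded to C2. It stands next to C2, an atom that gives up a bond, and on no reacting atom itself. The neighbouring unlabelled carbon, bonded to C7, bears a methyl group in both members. In both reactions C7-N4 and N5-C2 break, and no new bond forms. The N4-N5 bond becomes the triple bond of dinitrogen, one of the two products. In the remaining skeleton C7-N8 rises to a double bond, C3-N8 drops to a single bond and C2-C3 rises to a double bond. The other product holds a six-membered ring of five carbons and one nitrogen, and the changed group stays on its ring carbon.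

No lower barrier is named where the two lie within 1.0 kcal/mol; both members' barriers are counted from the reactant at its lowest located minimum; all barriers here are electronic energies in the gas phase; the energies at both levels rest on the geometries optimised at B3LYP-D3(BJ)/def2-SVP. For the methylthio member the barrier at B3LYP-D3(BJ)/def2-SVP is 5.9 kcal/mol, for the methyl member it is 7.2 kcal/mol: the methylthio member has the lower barrier, by 1.3 kcal/mol. At B3LYP-D3(BJ)/def2-TZVP the calculation gives 4.9 kcal/mol for the methylthio member and 5.9 kcal/mol for the methyl member; with 1.0 kcal/mol between the two, the barriers are too close to call. The change from B3LYP-D3(BJ)/def2-SVP to B3LYP-D3(BJ)/def2-TZVP moves the methylthio member's barrier by -1.0 kcal/mol and the methyl member's by -1.3 kcal/mol; the methyl member's barrier less the methylthio member's makes a gap of +1.3 kcal/mol before the change and of +1.0 kcal/mol after, a move of 0.3 kcal/mol. For the 416 pairs counted in this class, which 385 reactions make up, the same change of level moves a barrier by 1.3 kcal/mol in the median and a pair's gap by 0.1 kcal/mol, sizes without sign; eight of ten gaps move by 0.3 kcal/mol or less; 71 of the pairs have a gap that is called at B3LYP-D3(BJ)/def2-SVP: at B3LYP-D3(BJ)/def2-TZVP the order is kept in 55 of these, turned round in none and too close to call in 16; this pair is one of those counted. If a further pair of this class is in question, the gap at B3LYP-D3(BJ)/def2-SVP stands for the gap at B3LYP-D3(BJ)/def2-TZVP, give or take 0.3 kcal/mol in eight cases of ten; a single barrier is another matter: its median move, 1.3 kcal/mol, is at least twice the gap's, 0.1 kcal/mol; what is counted is what the change of level does to a pair's gap, not the error of either level. With 0.3 kcal/mol, the move of this pair's gap lies within the allowance of 0.3 kcal/mol; and the order that is called at B3LYP-D3(BJ)/def2-SVP cannot be called at B3LYP-D3(BJ)/def2-TZVP.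

How often such an estimate holds was counted on some computed cases of the class; for further cases it may hold less often.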